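What sits on the reacting atoms, and what can be said before any energy is known? The step as drawn is `C[C@@]1(CO)C[C@@H:2]2[CH:3]=[CH:4][C@H:6]1[N:9]=[N:8]2>>C[C@@]1(CO)C[CH:2]=[CH:3][CH:4]=[CH:6]1.[N:8]#[N:9]`. C6 is bonded to the quaternary carbon that carries the methyl and hydroxymethyl groups, while C2 is bonded to the methylene carbon next to that centre. N8 and N9 are joined by a double bond, with N8 on C2 and N9 on C6. C3 and C4 are also joined by a double bond. The step drawn here, read from left to right, is a retro-Diels-Alder loss of dinitrogen from the bridged adduct of an azine and an alkene or allene. C2-N8 and N9-C6 break, and dinitrogen leaves. In the drawn product, C2-C3 and C6-C4 are double bonds and C4-C3 is a single bond.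

What could be anticipated from the drawing alone? The forecaster judged that the methyl and hydroxymethyl groups would exert little electronic influence. The forecaster reasoned that the barrier should be lowered by the strong triple bond of the leaving dinitrogen and by the new conjugated diene. The forecaster reasoned that the reaction should run downhill, since two weak carbon-nitrogen sigma bonds, a carbon-carbon pi bond and a nitrogen-nitrogen double bond would be traded for a triple bond plus two conjugated carbon-carbon pi bonds.

How high is the climb, and counted how? Energies are given in electronic energy at ωB97M-V/def2-TZVP//B3LYP-D3(BJ)/def2-SVP in the gas phase and a barrier is counted from the reactant at its lowest located minimum, unless something else is named. The calculation answers with a 9.9 kcal/mol barrier at ωB97M-V/def2-TZVP//B3LYP-D3(BJ)/def2-SVP in the gas phase, in electronic energy, above the reactant at its lowest located minimum. The blind forecast of 31.0 kcal/mol for the barrier in electronic energy above the reactant at its lowest located minimum at ωB97M-V/def2-TZVP//B3LYP-D3(BJ)/def2-SVP in the gas phase turned out 21.1 kcal/mol too high.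

Is bare electronic energy the only number worth quoting? Next comes an 8.0 kcal/mol barrier at ωB97M-V/def2-TZVP//B3LYP-D3(BJ)/def2-SVP in the gas phase, in electronic energy with zero-point energy, above the reactant at its lowest located minimum. Enthalpy gives an 8.3 kcal/mol barrier at ωB97M-V/def2-TZVP//B3LYP-D3(BJ)/def2-SVP in the gas phase, in enthalpy, above the reactant at its lowest located minimum. Free energy comes to a 7.5 kcal/mol barrier at ωB97M-V/def2-TZVP//B3LYP-D3(BJ)/def2-SVP in the gas phase, in free energy (harmonic, 1 atm), above the reactant at its lowest located minimum. The treatment of low modes after Grimme places the entropy of each vibration between that of a harmonic oscillator and that of a free rotor, the softer vibrations closer to the rotor, while zero-point energy and enthalpy stay harmonic. That treatment gives a 7.5 kcal/mol barrier at ωB97M-V/def2-TZVP//B3LYP-D3(BJ)/def2-SVP in the gas phase, in free energy (low modes after Grimme, 1 atm), above the reactant at its lowest located minimum. What of the standard state? The two remaining free energies are a 7.5 kcal/mol barrier at ωB97M-V/def2-TZVP//B3LYP-D3(BJ)/def2-SVP in the gas phase, in free energy (harmonic, 1 M), above the reactant at its lowest located minimum and a 7.5 kcal/mol barrier at ωB97M-V/def2-TZVP//B3LYP-D3(BJ)/def2-SVP in the gas phase, in free energy (low modes after Grimme, 1 M), above the reactant at its lowest located minimum.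

A sceptic must also ask what the choice of method does on fixed structures. One set of structures, the saddle point and the minima on both sides as optimised at B3LYP-D3(BJ)/def2-SVP, gives a barrier in electronic energy above the reactant at its lowest located minimum in the gas phase of 7.9 kcal/mol at B3LYP-D3(BJ)/def2-SVP, 6.3 kcal/mol at B3LYP/6-31G(d), 5.7 kcal/mol at B3LYP-D3(BJ)/def2-TZVP and 9.9 kcal/mol at ωB97M-V/def2-TZVP. What does each change do against the level of the geometries? Set against B3LYP-D3(BJ)/def2-SVP, B3LYP/6-31G(d)//B3LYP-D3(BJ)/def2-SVP lowers the barrier, counted from the reactant at its lowest located minimum, by 1.6 kcal/mol; both barriers are in electronic energy in the gas phase. Set against B3LYP-D3(BJ)/def2-SVP, B3LYP-D3(BJ)/def2-TZVP//B3LYP-D3(BJ)/def2-SVP lowers the barrier, counted from the reactant at its lowest located minimum, by 2.2 kcal/mol; both barriers are in electronic energy in the gas phase.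

Where does the step lead? It delivers a reaction energy of -40.5 kcal/mol at ωB97M-V/def2-TZVP//B3LYP-D3(BJ)/def2-SVP in the gas phase, in electronic energy, between the minima at the two ends of the path. A second figure is a reaction energy of -38.3 kcal/mol at B3LYP-D3(BJ)/def2-SVP in the gas phase, in electronic energy, between the minima at the two ends of the path. A third figure is a reaction energy of -39.0 kcal/mol at ωB97M-V/def2-TZVP//B3LYP-D3(BJ)/def2-SVP in the gas phase, in electronic energy, between the separate, relaxed molecules of the two sides. The blind forecast of -52.0 kcal/mol for the reaction energy in electronic energy between the separate, relaxed molecules of the two sides at ωB97M-V/def2-TZVP//B3LYP-D3(BJ)/def2-SVP in the gas phase turned out 13.0 kcal/mol too low.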